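What do the drawn structures show before any energy is asked for? In `C[CH2:9][O:4][C:7](C)(O)[NH2:6]` the carbon C7 carries four different things: a methyl group, a hydroxyl group, the amino nitrogen N6 and the ether oxygen O4. On the other side of O4 sits C9, which bears a methyl group and the hydrogen H9. N6 bears the hydrogen H6. The products are `[H]/N=C(/C)O`, `CC=O` and `[H][H]`, so the molecule comes apart into three fragments in the same step.

Which bonds have to change for that? C9-H9 breaks, N6-H6 breaks and C7-O4 breaks. H6-H9 forms, and this gives the dihydrogen molecule. C9-O4 rises to a double bond in the aldehyde, and C7-N6 rises to a double bond in the fragment that keeps the hydroxyl group. Going round the reacting atoms, from H9 to C9, O4, C7, N6, H6 and back to H9, the saddle point has a ring of six atoms.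

What has to be fixed before a barrier can be quoted? A convention is needed, and it is this: the level is B3LYP-D3(BJ)/def2-SVP in the gas phase and the energies are given in electronic energy, unless something else is named; a barrier is counted from the minimum at the reactant end of the path. The saddle point and the minima on both sides were optimised at that level, and the two other levels are single points on those structures.

How much does the barrier of this step move when the level is changed? Which way does it move, and is the shift alike for the two other levels? For the one, the calculation gives a definite answer: in electronic energy in the gas phase, the change from B3LYP-D3(BJ)/def2-SVP to M06-2X/def2-TZVP//B3LYP-D3(BJ)/def2-SVP raises the barrier, counted from the minimum at the reactant end of the path, by 10.7 kcal/mol. For the other, the calculation says that in electronic energy in the gas phase, the change from B3LYP-D3(BJ)/def2-SVP to ωB97M-V/def2-TZVP//B3LYP-D3(BJ)/def2-SVP raises the barrier, counted from the minimum at the reactant end of the path, by 8.9 kcal/mol.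

How high, then, is the barrier itself at each of the three levels? The calculation finds that, keeping the structures of the saddle point and of the minima on both sides as B3LYP-D3(BJ)/def2-SVP gave them, the barrier in electronic energy above the minimum at the reactant end of the path in the gas phase is 56.0 kcal/mol at B3LYP-D3(BJ)/def2-SVP, 66.7 kcal/mol at M06-2X/def2-TZVP and 64.8 kcal/mol at ωB97M-V/def2-TZVP.

What does the step cost from one end of the path to the other? At the geometry's own level the calculation gives a reaction energy in electronic energy between the minima at the two ends of the path at B3LYP-D3(BJ)/def2-SVP in the gas phase that comes to 27.1 kcal/mol. Next comes a reaction energy in electronic energy between the minima at the two ends of the path at M06-2X/def2-TZVP//B3LYP-D3(BJ)/def2-SVP in the gas phase that comes to 30.9 kcal/mol. The third level yields a reaction energy in electronic energy between the minima at the two ends of the path at ωB97M-V/def2-TZVP//B3LYP-D3(BJ)/def2-SVP in the gas phase that comes to 29.3 kcal/mol.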